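We begin at the reactant end, with the ring closed. The reactant is `COC(=O)C[C@]1(C)CC(=O)N1C`, and it holds a four-membered ring. Written with labels on the reacting atoms, the whole step is `COC(=O)C[C@:5]1(C)[CH2:9][C:1](=O)[N:6]1C>>COC(=O)C[C:5](C)=[CH2:9].C[N:6]=[C:1]=O`. As drawn, from left to right, this step is a [2+2] cycloreversion of a beta-lactam to an alkene and an isocyanate.

Let us walk round the ring on the board. C5 carries no hydrogen: it bears a methyl group and a side chain, a methylene group that leads to the ester group. Next to it stands C9, a ring methylene, and C9 is bonded to C1. C1 is the carbonyl carbon of the ring, and it is bonded to N6. N6 carries a methyl group and is bonded to C5, which brings us back to where we started.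

Now we look across the arrow. C9-C1 breaks and C5-N6 breaks, so the ring comes apart into two molecules. These two breaking bonds lie opposite each other in the ring. C5 and C9 stay bonded to each other, and C9-C5 rises to a double bond in the alkene `C=C(C)CC(=O)OC`, which keeps the side chain with the ester group. N6 and C1 stay bonded as well, and N6-C1 rises to a double bond in the isocyanate `C[N:6]=[C:1]=O`, where C1 keeps its oxygen and N6 keeps its methyl group.

As we go, by bond order is meant the Wiberg bond order in the IAO basis. Unless something else is named, barriers are counted from the minimum at the reactant end of the path and given in electronic energy, in the gas phase, at B3LYP-D3(BJ)/def2-SVP.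

We keep our eyes on C9-C1 and C5-N6 in the ring. In the calculation, the point at 2% of the stretch of the path in which the bonds change has an electronic energy at B3LYP-D3(BJ)/def2-SVP in the gas phase of 18.5 kcal/mol above the minimum at the reactant end of the path, with 1.51 Å for C9-C1 (bond order 0.94), 1.72 Å for C5-N6 (0.84).

Where does the transition state lie? The transition state comes at 66% of the stretch of the path in which the bonds change. How high does it stand? The calculation gives a barrier of 52.2 kcal/mol in electronic energy above the minimum at the reactant end of the path at B3LYP-D3(BJ)/def2-SVP in the gas phase. Next to it stands a barrier of 55.9 kcal/mol in electronic energy above the minimum at the reactant end of the path at ωB97M-V/def2-TZVP//B3LYP-D3(BJ)/def2-SVP in the gas phase.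

We come back to C9-C1 and C5-N6 at the saddle point, where the point at 66% of the stretch of the path in which the bonds change has an electronic energy at B3LYP-D3(BJ)/def2-SVP in the gas phase of 52.2 kcal/mol above the minimum at the reactant end of the path, with 1.85 Å for C9-C1 (bond order 0.50), 2.37 Å for C5-N6 (0.11). At 66% of that stretch the path is not yet at its end: the energy there lies 40.7 kcal/mol above the minimum at the product end of the path. For the whole step we have a reaction energy of 11.5 kcal/mol in electronic energy between the minima at the two ends of the path at B3LYP-D3(BJ)/def2-SVP in the gas phase.

Do the two ring bonds break together or one after the other? Along the path C9-C1 lags behind C5-N6. Where does each of them reach the midpoint of its change? C5-N6 reaches half of its change at 41% of the stretch of the path in which the bonds change, and C9-C1 reaches half of its change at 68% of that stretch. And how far have the two come at the saddle point? At the transition state the two breaking bonds stand, on average, at 67% of their change in bond order; under 40% counts as early and over 60% as late, so it is late; the per cent of the stretch measures something else, the place on the way.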